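What barrier and what reaction energy does the step `O=c1o[cH:3][cH:1][cH:6][cH:5]1.C[C:8](CO)=[CH2:7]>>C[C@@:8]1(CO)[C@@H:5]2C(=O)O[C@@H:3]([CH:1]=[CH:6]2)[CH2:7]1` have, and how does the barrier vary with the level of theory?

On the ring, C3 is bonded to the ring oxygen and C5 to the carbonyl carbon. On the alkene, C8 bears a methyl group and a hydroxymethyl group, while C7 is a methylene end. C5-C8 and C3-C7 are the two bonds that form. C8-C7, C1-C3 and C5-C6 each drop to a single bond, and C6-C1 rises to a double bond. As drawn, from left to right, this step is a Diels-Alder reaction of a 2-pyrone with an alkene.

The forecaster reasoned that the lactone group would deactivate the ring carbons and that their partial delocalization would have to be given up as they pyramidalized. The forecaster judged the alkene to be essentially unactivated, with two groups that would not conjugate with its double bond. A fully substituted C8 approaching C5 beside the carbonyl should add a further cost. All of this should lift the barrier above that of a simple diene with a simple alkene. The forecaster argued that two new single bonds in place of two pi bonds should release much energy, but that the lost delocalization and the bridged bicycle with its quaternary carbon would pay part of it back. The net result should still be a step that goes downhill.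

Unless something else is named, an energy here is an electronic energy at ωB97M-V/def2-TZVP on geometries from B3LYP-D3(BJ)/def2-SVP in the gas phase, and a barrier is counted from the separated molecules. The calculation finds a 17.5 kcal/mol barrier in electronic energy above the separated molecules at ωB97M-V/def2-TZVP//B3LYP-D3(BJ)/def2-SVP in the gas phase. Concerning the barrier, the blind forecast of 28.0 kcal/mol for the barrier in electronic energy above the separated molecules at ωB97M-V/def2-TZVP//B3LYP-D3(BJ)/def2-SVP in the gas phase was 10.5 kcal/mol too high.

The same geometries can then be taken to other levels. The barrier in electronic energy above the separated molecules in the gas phase, always with the saddle point and the minima on both sides as optimised at B3LYP-D3(BJ)/def2-SVP, comes to 11.5 kcal/mol at B3LYP-D3(BJ)/def2-SVP, 22.5 kcal/mol at B3LYP/6-31G(d), 17.4 kcal/mol at B3LYP-D3(BJ)/def2-TZVP, 12.0 kcal/mol at M06-2X/6-31G(d) and 17.5 kcal/mol at ωB97M-V/def2-TZVP. Taking the levels one at a time, set against B3LYP-D3(BJ)/def2-SVP, B3LYP/6-31G(d)//B3LYP-D3(BJ)/def2-SVP raises the barrier, counted from the separated molecules, by 11.0 kcal/mol, both in electronic energy in the gas phase. Next, set against B3LYP-D3(BJ)/def2-SVP, B3LYP-D3(BJ)/def2-TZVP//B3LYP-D3(BJ)/def2-SVP raises the barrier, counted from the separated molecules, by 5.9 kcal/mol, both in electronic energy in the gas phase. Finally, set against B3LYP-D3(BJ)/def2-SVP, M06-2X/6-31G(d)//B3LYP-D3(BJ)/def2-SVP moves the barrier, counted from the separated molecules, by 0.5 kcal/mol, which counts as about the same, both in electronic energy in the gas phase.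

The step leads to the bridged product `C[C@]1(CO)C[C@@H]2C=C[C@H]1C(=O)O2`. The path ends with a reaction energy of -23.0 kcal/mol in electronic energy between the minima at the two ends of the path at ωB97M-V/def2-TZVP//B3LYP-D3(BJ)/def2-SVP in the gas phase. The calculation also yields a reaction energy of -16.0 kcal/mol in electronic energy between the minima at the two ends of the path at B3LYP-D3(BJ)/def2-SVP in the gas phase. The step has a reaction energy of -31.8 kcal/mol in electronic energy between the separate, relaxed molecules of the two sides at ωB97M-V/def2-TZVP//B3LYP-D3(BJ)/def2-SVP in the gas phase. The blind forecast of -22.0 kcal/mol for the reaction energy in electronic energy between the separate, relaxed molecules of the two sides at ωB97M-V/def2-TZVP//B3LYP-D3(BJ)/def2-SVP in the gas phase was 9.8 kcal/mol too high.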